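Start at the reactant end of the path and take nothing on trust: what stands there is the left side of `CC[CH:6]=[N+:5]=[N-:8].CC(C)[C:2]#[C:4]C>>CC[C@H:6]1[N:5]=[N:8][C:2](C(C)C)=[C:4]1C`. The step drawn here, read from left to right, is a 1,3-dipolar cycloaddition of a diazo compound to an alkyne. In the left partner, C6 carries an ethyl group and one hydrogen and is doubly bonded to N5, which bears the formal positive charge. N5 is doubly bonded to the terminal atom N8, which bears the formal negative charge. In the right partner, a triple bond joins C2, which carries an isopropyl group, to C4, which carries a methyl group.

Now the drawn product. The carbon with the ethyl group is joined to the carbon with the methyl group, and the terminal nitrogen is joined to the carbon with the isopropyl group. Two bonds form, C6-C4 and N8-C2. The product holds a ring of five atoms, running C6, N5, N8, C2, C4 and back to C6. C6-N5 drops to a single bond. C4-C2 stands as a double bond in the ring. N5-N8 is drawn double on both sides. The formal charges on N5 and N8 are gone from the drawing, and C6 is now a stereocentre that keeps its ethyl group and its hydrogen.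

That much is drawing, and a drawing carries no energies, so each further claim has to rest on a computed number. Here, unless something else is named, an energy here is an electronic energy at B3LYP-D3(BJ)/def2-SVP in the gas phase and a barrier is counted from the complex of the two partners. In what comes, bond orders are Wiberg bond orders in the IAO basis and charges are IAO charges.

Which distances separate C6 from C4, and N8 from C2, near the start of the stretch? Once 1% of the stretch of the path in which the bonds change lies behind, the electronic energy at B3LYP-D3(BJ)/def2-SVP in the gas phase has come to 11.7 kcal/mol above the complex of the two partners; C6-C4 measures 2.65 Å (bond order 0.06), N8-C2 measures 2.62 Å (0.05).

Where, then, does the transition state lie? The transition state is reached at 31% of the stretch of the path in which the bonds change.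

And how high is that saddle point? The calculation gives a barrier of 18.8 kcal/mol above the complex of the two partners, in electronic energy at B3LYP-D3(BJ)/def2-SVP in the gas phase. Alongside it stands a barrier of 20.8 kcal/mol above the complex of the two partners, in electronic energy at ωB97M-V/def2-TZVP//B3LYP-D3(BJ)/def2-SVP in the gas phase.

How far have the two forming bonds come at that saddle point? The two forming bonds have made 25% of their change in bond order at the transition state, on average: by that measure (under 40% early, over 60% late) it is early; where it lies on the way, in per cent of the stretch, is another measure. The path runs in one stage.

A sceptic still wants to see the new ring bonds themselves. What do C6-C4 and N8-C2 measure towards the close of the stretch? Once 97% of the stretch of the path in which the bonds change lies behind, the electronic energy at B3LYP-D3(BJ)/def2-SVP in the gas phase has come to 34.6 kcal/mol below the complex of the two partners; C6-C4 measures 1.57 Å (bond order 0.97), N8-C2 measures 1.58 Å (0.97). The path goes on beyond the point at 97% of that stretch: the energy there is still 14.2 kcal/mol above the minimum at the product end of the path. The calculation finds a reaction energy that comes to -48.8 kcal/mol between the minima at the two ends of the path, in electronic energy at B3LYP-D3(BJ)/def2-SVP in the gas phase.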